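Let us start with what the forecaster had in front of it: the two structures, the bonds that change, the level, the medium and the question asked. Hidden from it was every number of the calculation, and that is the position we take up for now.

Here is the step on the board: `CC[C:8]#[N+:7][CH2-:4].C[Si](C)(C)[C:6]#[CH:5]>>CC[C:8]1=[N:7][CH2:4][C:6]([Si](C)(C)C)=[CH:5]1`. As drawn, from left to right, this step is a 1,3-dipolar cycloaddition of a nitrile ylide to an alkyne. Partner A is `[CH2-:4][N+:7]#[C:8]CC`, which bears C4, N7 and C8, and partner B is `[CH:5]#[C:6][Si](C)(C)C`, which bears C5 and C6. C4 is a methylene end bonded to N7, and N7 is bonded to C8, which carries the ethyl group. C6 carries the trimethylsilyl group, and C5 carries one hydrogen. The drawing asks for two new bonds, C8-C5 and C4-C6. The product as drawn is a five-membered ring.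

Let us walk through the forecaster's reasoning before any number goes up on the board. The forecaster reasoned that a nitrile ylide should be a high-lying and strongly nucleophilic dipole. It expected a small gap to even an unactivated alkyne, and it reasoned that such a gap should make for an easy climb from the complex. The forecaster pictured C4 as the nucleophilic end of the dipole and C8 as the electrophilic end, which is probably mistaken, since in a simple nitrile ylide the nucleophilic end is usually the nitrile carbon, here C8. It expected the trimethylsilyl group to make C6 the harder carbon to reach, yet it reasoned that C4 must bond there. The exposed terminal carbon C5 should be able to approach C8 closely, the forecaster argued. The forecaster concluded that C8-C5 should be the shorter contact at the transition state, and that C4-C6 should stay long and stretched by the silyl group. It reasoned that so reactive a dipole and a strongly exothermic closure should put the transition state early, with both forming bonds long.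

Now we turn to the calculation, and we begin with the frontier orbitals of the two partners. They come out with the HOMO of partner A at -5.3 eV at B3LYP-D3(BJ)/def2-SVP and the HOMO of partner B at -7.5 eV at B3LYP-D3(BJ)/def2-SVP. On the empty side we write the LUMO of partner A at -0.1 eV at B3LYP-D3(BJ)/def2-SVP and the LUMO of partner B at 0.5 eV at B3LYP-D3(BJ)/def2-SVP. Which pairing of filled and empty orbital lies closer? The gap from the HOMO of partner A to the LUMO of partner B at B3LYP-D3(BJ)/def2-SVP, 5.8 eV, is smaller than the gap from the HOMO of partner B to the LUMO of partner A at B3LYP-D3(BJ)/def2-SVP, 7.4 eV.

Next we want the height of the climb. For the energies, here the level is ωB97X-D/def2-TZVP//B3LYP-D3(BJ)/def2-SVP in the gas phase, energies are told in electronic energy and a barrier is measured from the complex of the two partners, save where something else is named. Along the path itself, the path has a single stage. The calculation finds a barrier that comes to 9.5 kcal/mol in electronic energy above the complex of the two partners at ωB97X-D/def2-TZVP//B3LYP-D3(BJ)/def2-SVP in the gas phase. The blind forecast of 13.0 kcal/mol for the barrier in electronic energy above the complex of the two partners at ωB97X-D/def2-TZVP//B3LYP-D3(BJ)/def2-SVP in the gas phase proved 3.5 kcal/mol too high. For the whole step we write down a -87.2 kcal/mol reaction energy in electronic energy between the minima at the two ends of the path at ωB97X-D/def2-TZVP//B3LYP-D3(BJ)/def2-SVP in the gas phase.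

Back to the saddle point and the two contacts we care about. The optimised structure has C8-C5 at 2.36 Å at the transition state. The forecast of 2.20 Å for C8-C5 proved 0.16 Å too short. At the other end of the dipole stands C4-C6 at 2.70 Å. The forecast of 2.55 Å for C4-C6 proved 0.15 Å too short, which counts as a hit. The finished ring has C8-C5 at 1.48 Å at the product end of the path and C4-C6 at 1.51 Å.

Now we ask how far these bonds have come. We need one convention here: by bond order is meant the Wiberg bond order in the IAO basis, by charge the IAO charge, at B3LYP-D3(BJ)/def2-SVP. The two forming bonds carry a bond order of 0.23 for C8-C5 at the transition state and a bond order of 0.17 for C4-C6. Two bonds already present on the board carry a bond order of 2.66 for C5-C6 and a bond order of 1.48 for C4-N7. In terms of progress, C8-C5 stands at 20% of its change in bond order, and C4-C6 stands at 16% of its change in bond order. The two forming bonds have made 18% of their change in bond order on average, with a synchronicity of 0.90 at the transition state. Charge moves as well. Partner A has given up 0.13 e of charge at the transition state, and partner B has taken up 0.13 e of charge at the transition state.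

Where does that put the saddle point on the path? The blind forecast that the transition state would be early holds: this is an early transition state.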